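`CCC[N:3]1C[CH2:7]1`

N3-H7 forms in the step `CCC[N:3]1C[CH2:7]1>>CCC[NH+:3]1C[CH-:7]1`. C7-H7 breaks in the same step. The class of this step gathers steps that start from one molecule, drawn from two public data sets and recomputed alike, in each of which, as here, a hydrogen-nitrogen bond forms and a carbon-hydrogen bond breaks. Of a structure only the changing bonds, and which of them have an atom in common, decide on membership; 9 non-hydrogen atoms is the largest member's size. The reactant is an aziridine: a saturated three-membered ring of N3, C7 and one other carbon, an unlabelled methylene group. A straight propyl chain stands on N3 through its terminal carbon, and the nitrogen carries three bonds to carbon and no hydrogen. C7 is also a methylene carbon, bonded to N3 and to the unlabelled ring carbon, and H7 is one of its two hydrogens. N3 and C7 are direct neighbours in the ring, and the reactant bears no formal charge. H7 is the atom that the two changing bonds share: it leaves C7 and ends on the adjacent nitrogen. The product is a single species with formal charges on two neighbouring ring atoms. N3 now bears the former H7 beside its three carbon substituents and a formal positive charge, while C7 is left with one hydrogen and a formal negative charge. The geometries come from B3LYP-D3(BJ)/def2-SVP; the barriers, electronic energies in the gas phase, count from the minimum at the reactant end of the path. Between B3LYP/def2-SVP and B3LYP-D3(BJ)/def2-SVP this step's barrier moves by -0.6 kcal/mol: from 68.9 kcal/mol to 68.3 kcal/mol. For that change the class's median is -0.2 kcal/mol over 223 steps computed alike; eight of ten lie between -0.6 kcal/mol and +0.2 kcal/mol; this step lies at the lower edge of that span. From B3LYP/def2-SVP to B3LYP-D3(BJ)/def2-SVP the class hardly moves in the median, by -0.2 kcal/mol; a next step of this class computed alike is best given the allowance: 0.4 kcal/mol around its barrier at B3LYP/def2-SVP with the median added, which held for eight of ten or more of the counted steps. Left as it stands, this step's 68.9 kcal/mol at B3LYP/def2-SVP lies 0.6 kcal/mol from its barrier at B3LYP-D3(BJ)/def2-SVP; adding the median gives 68.7 kcal/mol and leaves 0.4 kcal/mol: within the allowance. This step is one of the 223 steps counted.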